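`C[C@@H:3]([C:7]#[N:8])[CH2:6][CH3:4]`

Let us start with the bonds. N8-H4 forms. C4-H4 breaks and C6-C3 breaks. That is what the arrows on the board have to deliver when `CC[C@@H](C)C#N` comes apart into `C=C` and `CC=C=N`. With labels the step reads `C[C@@H:3]([C:7]#[N:8])[CH2:6][CH3:4]>>[CH2:4]=[CH2:6].C[CH:3]=[C:7]=[NH:8]`.

We trace the atoms one by one. H4 sits on C4, the methyl end of the ethyl arm. C4 is joined to C6, and C6 to C3, the carbon that carries the cyano group. C7 hangs on C3, and N8 ends the chain. As H4 passes to N8, C4-C6 rises to a double bond and leaves as ethene. C3-C7 rises to a double bond, and C7-N8 drops to a double bond. At the saddle point the reacting atoms form a ring of six atoms: N8, H4, C4, C6, C3 and C7.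

The saddle point and the minima on both sides of it are optimised at B3LYP-D3(BJ)/def2-SVP; each other level we bring in is a single point on those geometries.

Now we need a convention for the energies: energies are given in electronic energy at B3LYP-D3(BJ)/def2-SVP in the gas phase, unless something else is named, and a barrier is counted from the minimum at the reactant end of the path.

How high is the barrier for this fragmentation, and what does each level make of it? For the climb to the six-membered ring we find that with the saddle point and the minima on both sides kept as optimised at B3LYP-D3(BJ)/def2-SVP, the barrier in electronic energy above the minimum at the reactant end of the path in the gas phase comes to 64.8 kcal/mol at B3LYP-D3(BJ)/def2-SVP, 71.1 kcal/mol at M06-2X/def2-TZVP and 72.6 kcal/mol at ωB97M-V/def2-TZVP.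

What does the step cost from end to end? At the geometry's own level we have a 48.4 kcal/mol reaction energy in electronic energy between the minima at the two ends of the path at B3LYP-D3(BJ)/def2-SVP in the gas phase. Next on the board goes a 50.4 kcal/mol reaction energy in electronic energy between the minima at the two ends of the path at M06-2X/def2-TZVP//B3LYP-D3(BJ)/def2-SVP in the gas phase. Beside it we write a 50.9 kcal/mol reaction energy in electronic energy between the minima at the two ends of the path at ωB97M-V/def2-TZVP//B3LYP-D3(BJ)/def2-SVP in the gas phase.

What remains is the distance of each barrier from the one at the geometry's own level. In the calculation, going from B3LYP-D3(BJ)/def2-SVP to M06-2X/def2-TZVP//B3LYP-D3(BJ)/def2-SVP, in electronic energy in the gas phase, raises the barrier, counted from the minimum at the reactant end of the path, by 6.3 kcal/mol. For the other single point, going from B3LYP-D3(BJ)/def2-SVP to ωB97M-V/def2-TZVP//B3LYP-D3(BJ)/def2-SVP, in electronic energy in the gas phase, raises the barrier, counted from the minimum at the reactant end of the path, by 7.8 kcal/mol.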